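What can be read off the drawing before any number is asked for? The starting structure `C[C@H:1]1[C:7](=O)[O:3][C@@H:6]1N` is a ring of four atoms: C1, C7, O3 and C6. C1 carries a methyl group. C7 carries the carbonyl oxygen and is joined to the ring oxygen O3. C6 carries an amino group and sits between O3 and C1.

Such a ring can be cut across in two ways. On path 1, C1-C7 breaks and C6-O3 breaks, and the fragments are `C/[CH:1]=[CH:6]/N` and `O=[C:7]=[O:3]`. On path 2, C6-C1 breaks and C7-O3 breaks, and the fragments are `NC=O` and `CC=C=O`. The four ring atoms are the reacting atoms on either path.

What would somebody say who has only these drawings? The forecaster reasoned that the amino group on C6 would be the decisive group. It reasoned that on path 1 the oxygen would leave C6 with its electrons, so that positive character would build on C6. The nitrogen lone pair was expected to spread that charge and to pull the transition state down. The forecaster thought that carbon dioxide would be a very stable fragment. On path 2 it reasoned that a carbon-carbon bond between two saturated centres would have to break while C7 was forced into a ketene. The forecaster judged that nothing would steady the developing charge at C1 or C7 to the same degree. The forecaster expected that path 1 would have the clearly lower barrier, and it thought that the amino assistance would make the difference large.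

An energy is now needed, and its convention comes once: barriers are counted from the minimum at the reactant end of the path; unless something else is named they are given in electronic energy, in the gas phase, at ωB97M-V/def2-TZVP//B3LYP-D3(BJ)/def2-SVP. On the direction: the blind forecast that path 1 would have the lower barrier holds: the barrier in electronic energy above the minimum at the reactant end of the path at ωB97M-V/def2-TZVP//B3LYP-D3(BJ)/def2-SVP in the gas phase on path 2, 44.3 kcal/mol, is higher than that on path 1, 22.4 kcal/mol. As for the size of the separation, the blind forecast of 20.0 kcal/mol for the gap by which path 1 would lie below the other, both barriers taken in electronic energy above the minimum at the reactant end of the path at ωB97M-V/def2-TZVP//B3LYP-D3(BJ)/def2-SVP in the gas phase, came out 1.9 kcal/mol too small, which counts as a hit.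

Stated as a difference, the barrier in electronic energy above the minimum at the reactant end of the path at ωB97M-V/def2-TZVP//B3LYP-D3(BJ)/def2-SVP in the gas phase of path 2 lies 21.9 kcal/mol above that of path 1. The verdict of the calculation is that path 1 is favoured over path 2, of the paths computed.

What do the two saddle points look like? The geometry has to be known for each. The optimised saddle point has 1.69 Å for C1-C7 and 2.32 Å for C6-O3 at the transition state of path 1. Its rival shows 2.32 Å for C6-C1 and 1.55 Å for C7-O3 at the transition state of path 2.

A length alone does not tell how far a bond has changed, and the measure must be named: charges are IAO charges and bond orders are Wiberg bond orders in the IAO basis, at B3LYP-D3(BJ)/def2-SVP. By that measure, at the transition state of path 1, C6-O3 is further along than C1-C7. On the other route, C6-C1 is further along than C7-O3 at the transition state of path 2. Where along the way do the saddle points lie? In the calculation, the transition state is central in both paths.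

Where do the two ends of each path stand in energy? Computed between the minima, the reaction energy in electronic energy between the minima at the two ends of the path at ωB97M-V/def2-TZVP//B3LYP-D3(BJ)/def2-SVP in the gas phase on path 1, -8.1 kcal/mol, is lower than that on path 2, 16.1 kcal/mol.

Which atoms carry the charge at the saddle points? For the methyl-bearing carbon, the charge on C1 at the transition state of path 2, -0.33 e, is more negative than that at the transition state of path 1, -0.22 e. For the ring oxygen, the charge on O3 at the transition state of path 2, -0.37 e, is more positive than that at the transition state of path 1, -0.58 e. Does the charge on O3 go along with the barrier here?

In this pair the lower barrier in electronic energy above the minimum at the reactant end of the path at ωB97M-V/def2-TZVP//B3LYP-D3(BJ)/def2-SVP in the gas phase goes with the more negative charge on O3 at the transition state.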